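`C[N@@+:6](c1ccccc1)([CH2:4][C:8]#[CH:2])[O-:7]>>C[N:6](c1ccccc1)[O:7][CH:2]=[C:8]=[CH2:4]`

`C[N@@+:6](c1cc(F)cc(F)c1)([CH2:4][C:8]#[CH:2])[O-:7]>>C[N:6](c1cc(F)cc(F)c1)[O:7][CH:2]=[C:8]=[CH2:4]`

The two reactions shown share their class: either one, taken from left to right as drawn, is a [2,3] shift of propargylamine N-oxides to O-allenyl hydroxylamines.

The single change between the two structures is the aryl group on N6: the phenyl member carries a plain phenyl ring there, and the 3,5-difluorophenyl member carries a ring with fluorine on its two meta carbons. On the left-hand side of each reaction stands an amine N-oxide: N6, formally positive, bears the negatively charged O7 and a propargyl chain, with C4 as the methylene carbon on N6, C8 as the inner alkyne carbon and C2 as the terminal one. On the right-hand side stands an O-allenyl hydroxylamine: N6, now neutral, is joined to O7, and O7 to the allene C2, C8, C4. In both members the right-hand side has the new bond C2-O7, and the C4-N6 bond is gone. C8-C4 rises to a double bond. C2-C8, a triple bond on the left, drops to a double bond. The aryl ring is bonded to N6 on both sides, so the changed group sits on an atom whose bonds change. Each fluorine stands two bonds from the ring carbon attached to N6.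

One definition serves both members: right-hand side less left-hand side, taken between the reactant and the product, each at its lowest located minimum; lower means further towards the negative; at 1.0 kcal/mol or less apart, two reaction energies are too close to call; the same structures, those optimised at B3LYP-D3(BJ)/def2-SVP, are used at both levels; only the level changes; the reaction energies stay electronic and in the gas phase.

Taken at B3LYP-D3(BJ)/def2-SVP, the reaction energy is -25.5 kcal/mol in the phenyl member's case and -27.3 kcal/mol in the 3,5-difluorophenyl member's, so that the 3,5-difluorophenyl member lies 1.8 kcal/mol lower.

The phenyl member's reaction energy at ωB97M-V/def2-TZVP amounts to -18.3 kcal/mol, the 3,5-difluorophenyl member's to -20.1 kcal/mol; the difference comes to 1.8 kcal/mol, and the lower value belongs to the 3,5-difluorophenyl member.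

Subtracting the phenyl member's reaction energy from the 3,5-difluorophenyl member's gives the energy of a formal exchange: the 3,5-difluorophenyl member's reaction forwards, the phenyl member's backwards.

From B3LYP-D3(BJ)/def2-SVP to ωB97M-V/def2-TZVP, +7.2 kcal/mol is the shift of the phenyl member's reaction energy and +7.2 kcal/mol that of the 3,5-difluorophenyl member's: the difference stays at -1.8 kcal/mol, the same to the tenth.

Within the class (46 counted pairs from 36 reactions), this change of level shifts a reaction energy by 6.6 kcal/mol and the difference within a pair by 0.3 kcal/mol, median sizes; in eight pairs out of ten the difference changes by at most 1.1 kcal/mol; ranking is possible at B3LYP-D3(BJ)/def2-SVP for 25 pairs: at ωB97M-V/def2-TZVP the ranking comes out the same in 20, opposite in none, too close to call in 5; the pairs counted for the class include this pair.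

On a further pair from this class, estimate the difference at ωB97M-V/def2-TZVP by the one at B3LYP-D3(BJ)/def2-SVP; eight times out of ten the two lie within 1.1 kcal/mol; of the 25 ranked pairs the ranking survives in 20; for a single reaction energy the median shift is 6.6 kcal/mol: at least twice a difference's 0.3 kcal/mol; what is measured is the change of level, not the error of either level.

The rule holds exactly here: the difference is the same to the tenth at both settings; and the 3,5-difluorophenyl member keeps the lower reaction energy from B3LYP-D3(BJ)/def2-SVP to ωB97M-V/def2-TZVP.

How often such an estimate holds was counted on some computed cases of the class; for further cases it may hold less often.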